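`C/[N:3]=[CH:1]/[CH:4]=[CH:9]\[O:8][C:7](=O)N1CCCC1`

How far along its path does the saddle point of this step lie, and where does that place stand among the steps of its class?

The answer starts with what is drawn at the reacting atoms. N3 is an imine nitrogen: it carries a methyl group and is double-bonded to C1. C1 carries one hydrogen and is joined to C4. C4 and C9 each carry one hydrogen and are double-bonded to each other, and C9 holds O8. O8 is bonded to C7, the carbonyl carbon of a carbamate. Beside its carbonyl oxygen, C7 carries the nitrogen of a saturated five-membered ring made of that nitrogen and four carbons. The reaction as drawn is `C/[N:3]=[CH:1]/[CH:4]=[CH:9]\[O:8][C:7](=O)N1CCCC1>>C[N:3](/[CH:1]=[CH:4]\[CH:9]=[O:8])[C:7](=O)N1CCCC1`. The step drawn here, read from left to right, is a 1,5-shift of an acyl group from oxygen to nitrogen.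

The account of the step begins at C7, the atom that changes partner. One bond forms, N3-C7, and one breaks, O8-C7. Seen from C7, the carbonyl carbon is bonded to O8 in the reactant and to N3 in the product, while its other two neighbours, the carbonyl oxygen and the ring nitrogen, are unchanged. The ring stays as drawn on both sides. Seen from N3, the atom goes from two neighbours, the methyl carbon and C1, to three: the methyl carbon, C1 and C7. C7 now stands between two nitrogens, and the carbamate of the reactant has become a urea.

The chain between N3 and O8 rewrites its double bonds. N3-C1 drops to a single bond. C1-C4 rises to a double bond. C4-C9 drops to a single bond. C9-O8 rises to a double bond. C9 ends as an aldehyde carbon that keeps its one hydrogen, with O8 as its carbonyl oxygen, and C1 ends as an alkene carbon bearing N3. The hydrogens on C1, C4 and C9 stay where they are, and the methyl group stays on N3.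

A bond's progress is the share made of its change in Wiberg bond order from end to end of the path; the energies, electronic, in the gas phase, at B3LYP-D3(BJ)/def2-SVP, count from the minimum at the reactant end of the path. 15.8 kcal/mol is the barrier, -8.0 kcal/mol the reaction energy. The saddle point in numbers: N3-C7 1.81 Å (bond order 0.47) and O8-C7 1.61 Å (bond order 0.60). 43%: so far, on the mean, the two forming and breaking bonds have come at the saddle point; over 35 steps of the class, computed alike, the median is 37%, and the middle eight tenths run from 31% to 41%: this step lies over the upper end of that span. Cut in two at their median reaction energy, -6.4 kcal/mol, these steps part so: the more downhill half has its saddle points at a median of 35%, the other half at 37%: in this class the bonds have come less far at the saddle points of the more downhill steps; this step is of the more downhill half. Three classes computed alike, in the order of their median reaction energies, each with that median and with the median of how far the bonds have come at its saddle points: a 1,3-dipolar cycloaddition of a nitrile imine to an imine, 42 steps: -52.4 kcal/mol, 21%; a retro-Diels-Alder loss of dinitrogen from a 3,6-dihydropyridazine to a diene, 337 steps: -31.5 kcal/mol, 39%; this step's class, 35 steps: -6.4 kcal/mol, 37%. On a next step of this step's class allow for 6 points to either side of the class's median: eight of ten or more of its steps lie within that; less far the more downhill that next step is.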